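`CC(C)(C)[CH:2]=[N+:6]=[N-:4].COC(=O)[C:7]#[C:5]C(F)(F)F`

Let us take this one slowly, and start with the bonds. C2-C7 forms and N4-C5 forms; those are the two new bonds that you have to keep in view. Here are the molecules that bring the atoms. One is `CC(C)(C)[CH:2]=[N+:6]=[N-:4]`, in which C2 carries a tert-butyl group and a hydrogen and is joined to N6, which in turn is joined to N4 at the end of the chain. The other is `COC(=O)[C:7]#[C:5]C(F)(F)F`, an alkyne in which C7 bears the methyl ester group and C5 bears the trifluoromethyl group. The product is `COC(=O)[C:7]1=[C:5](C(F)(F)F)[N:4]=[N:6][C@@H:2]1C(C)(C)C`.

What does the drawing of the product tell you? Walk round it: C2, C7, C5, N4, N6 and back to C2, a ring of five atoms as drawn. C2-N6 drops to a single bond. The triple bond C7-C5 is drawn as a double bond in the product, and the ester and the trifluoromethyl group stay on the same two carbons that held them at the start.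

Now the open questions. Where on the path does the transition state lie? How high is it? How long are the two new bonds there? And how does each of the two move along its own change?

You need two conventions for what comes next. For the energies, energies are given in electronic energy at B3LYP-D3(BJ)/def2-SVP in the gas phase, unless something else is named, and a barrier is counted from the complex of the two partners. For the bonds, the bond orders are of Wiberg's kind, in the IAO basis and the charges are IAO charges.

Does the path have a stop on the way? In the calculation, the path runs in one stage. At the transition state the reacting atoms form a ring of five atoms, the same five that you have just walked round.

Look at the top of the path now, and keep your eye on the two gaps that are to close. 39% into the stretch of the path in which the bonds change, the electronic energy at B3LYP-D3(BJ)/def2-SVP in the gas phase stands at 9.3 kcal/mol above the complex of the two partners; C2-C7 is 2.35 Å long (bond order 0.26), N4-C5 is 2.23 Å long (0.26). How does that place rank? Judged by how far the bond changes have come, the transition state is early.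

So how high is the climb? The computed path has a barrier of 9.3 kcal/mol in electronic energy above the complex of the two partners at B3LYP-D3(BJ)/def2-SVP in the gas phase. A second treatment of the energy on the same geometries yields a barrier of 9.7 kcal/mol in electronic energy above the complex of the two partners at ωB97M-V/def2-TZVP//B3LYP-D3(BJ)/def2-SVP in the gas phase.

And the pace of each new bond? For the carbon-carbon bond, C2-C7 reaches half of its change at 57% of the stretch of the path in which the bonds change. For the nitrogen-carbon bond, N4-C5 reaches half of its change at 61% of that stretch.

What remains is the product end. Look there at the same two distances, now inside the closed ring, and at the energy. 100% into the stretch of the path in which the bonds change, the electronic energy at B3LYP-D3(BJ)/def2-SVP in the gas phase stands at 34.9 kcal/mol below the complex of the two partners; C2-C7 is 1.58 Å long (bond order 0.96), N4-C5 is 1.49 Å long (1.03).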